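Notes to self, starting from the drawn structures `C[C:2](C)=[S+:9][O-:1]` and `Brc1ccc([C:4]#[CH:7])cc1`. C2 carries two methyl groups and is double-bonded to S9. S9 has a formal positive charge and carries O1, which has a formal negative charge. C2 and O1, the two ends of this three-atom chain, are the atoms that take new bonds. In the other molecule the triple bond joins C4, which carries the bromophenyl ring, to C7, which carries a hydrogen.

Two ends meet two ends, and that can happen in two ways. On the substituted carbon at carbon path, C2-C4 and O1-C7 form: `C[C:2](C)=[S+:9][O-:1].Brc1ccc([C:4]#[CH:7])cc1>>C[C:2]1(C)[S:9][O:1][CH:7]=[C:4]1c1ccc(Br)cc1`. On the substituted carbon at oxygen path, C2-C7 and O1-C4 form: `C[C:2](C)=[S+:9][O-:1].Brc1ccc([C:4]#[CH:7])cc1>>C[C:2]1(C)[S:9][O:1][C:4](c2ccc(Br)cc2)=[CH:7]1`. Each product is a five-membered ring, and on both paths C2-S9 drops to a single bond. The triple bond ends up double in the ring. In `C[C:2]1(C)[S:9][O:1][CH:7]=[C:4]1c1ccc(Br)cc1` the ring-bearing carbon C4 is bonded to C2, and in `C[C:2]1(C)[CH:7]=[C:4](c2ccc(Br)cc2)[O:1][S:9]1` it is bonded to O1.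

What is open: how far has each new bond come at each transition state? How high is each barrier? Can the two paths be told apart at all?

By bond order is meant the Wiberg bond order in the IAO basis, by charge the IAO charge, at B3LYP-D3(BJ)/def2-SVP. At each transition state the reacting atoms form a ring of five atoms: C2, S9, O1 and the two alkyne carbons. Take the pairing of C2 with C4 and O1 with C7. C2-C4 has covered 24% of the way to its product bond order at the transition state of the substituted carbon at carbon path, and O1-C7 has covered 40% of the way to its product bond order. Now the other pairing. C2-C7 has covered 43% of the way to its product bond order at the transition state of the substituted carbon at oxygen path, and O1-C4 has covered 17% of the way to its product bond order.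

Next, the height of each saddle point. Unless something else is named, an energy here is an electronic energy at ωB97M-V/def2-TZVP on geometries from B3LYP-D3(BJ)/def2-SVP in the gas phase, and a barrier is counted from the separated molecules. The barrier in electronic energy above the separated molecules at ωB97M-V/def2-TZVP//B3LYP-D3(BJ)/def2-SVP in the gas phase on the substituted carbon at oxygen path, 23.8 kcal/mol, and that on the substituted carbon at carbon path, 23.6 kcal/mol, are about the same. Put as a gap, the barrier in electronic energy above the separated molecules at ωB97M-V/def2-TZVP//B3LYP-D3(BJ)/def2-SVP in the gas phase of the substituted carbon at carbon path and that of the substituted carbon at oxygen path lie 0.2 kcal/mol apart, which counts as about the same. The substituted carbon at carbon path and the substituted carbon at oxygen path lie too close to name a winner.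

Then the product side of each path. The reaction energy in electronic energy between the separate, relaxed molecules of the two sides at ωB97M-V/def2-TZVP//B3LYP-D3(BJ)/def2-SVP in the gas phase on the substituted carbon at oxygen path, -48.7 kcal/mol, is lower than that on the substituted carbon at carbon path, -45.4 kcal/mol.

What sets the two transition states apart? Begin at C2, the atom with the two methyl groups. The charge on C2 at the transition state of the substituted carbon at oxygen path, -0.09 e, and that at the transition state of the substituted carbon at carbon path, -0.09 e, are about the same. Then the other end of the chain. The charge on O1 at the transition state of the substituted carbon at carbon path, -0.65 e, is more positive than that at the transition state of the substituted carbon at oxygen path, -0.75 e. For the alkyne carbon bonding to C2, the calculation has a charge of -0.12 e on C4 at the transition state of the substituted carbon at carbon path and a charge of -0.23 e on C7 at the transition state of the substituted carbon at oxygen path. For the alkyne carbon bonding to O1, the optimised structures carry a charge of -0.09 e on C7 at the transition state of the substituted carbon at carbon path and a charge of 0.03 e on C4 at the transition state of the substituted carbon at oxygen path.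

Which of C2-C7 and O1-C4 has come further? C2-C7 is further along than O1-C4 at the transition state of the substituted carbon at oxygen path. And where do the saddle points stand along the way from start to product? The transition state is early in both paths.

To close, a second pair of barriers: the barrier in electronic energy above the separated molecules at B3LYP-D3(BJ)/def2-SVP in the gas phase on the substituted carbon at oxygen path, 13.1 kcal/mol, and that on the substituted carbon at carbon path, 12.2 kcal/mol, are about the same.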